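As drawn, the reaction is `S([C@]12CC[C@H:9]([C@H]1C(=O)NC2=O)O)C(c1ccc(cc1)F)=O.c12C([N:7]([O:4])C(c2cccc1)=O)=O>>Fc1ccc(cc1)C(S[C@@]12CC[C:9](O)[C@H]2C(NC1=O)=O)=O.O=C1[N:7](C(c2c1cccc2)=O)[OH:4]`. On the left, the substrate has two five-membered rings sharing one bond, one of them all carbon and the other an imide. In the all-carbon ring, C9 carries a hydroxyl group and H9. One ring-fusion carbon carries the sulfur of a thioester, and the carbonyl of that thioester sits on a para-fluorophenyl ring. The other reactant, the phthalimide oxyl, has O4 as a radical oxygen on the imide nitrogen N7. On the right, O4 carries the former H9, and C9 is a carbon radical that keeps its hydroxyl group. C9-H9 breaks and H9-O4 forms.

Read left to right, the step is a hydrogen atom transfer to the phthalimide N-oxyl radical.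

The forecaster was given the drawings, the bonds that change, the method and what was asked, but no number. The forecaster pictured an electrophilic oxygen radical taking H9 from C9. It expected the lone pair of the hydroxyl oxygen to stabilise the developing radical and to weaken C9-H9. That bond should be slightly stronger than the oxygen-hydrogen bond formed in the N-hydroxy imide, so the forecaster judged the step mildly uphill. The forecaster reasoned that the nearby imide carbonyl and thioester sulfur would weaken the polar match with the oxyl and raise the barrier compared with a simple secondary alcohol. Loss of stretching zero-point energy should lower the barrier, and tightening of soft modes should raise the free energy. The forecaster reasoned that a slightly uphill step should have a somewhat late transition state, with H9 closer to O4 than to C9.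

Values are gas-phase free energy (low modes after Grimme, 1 atm and 298 K), measured from the partners' complex. Behind both energies and geometries stands a neural network potential, OrbMol v2. The potential imitates ωB97M-V/def2-TZVPD. A small network taught on like steps at the potential's target DFT level adjusted the electronic energies and left the geometries unchanged.

How high does the step stand? The calculation yields an activation barrier of 18.6 kcal/mol. The blind forecast of 13.0 kcal/mol for the barrier lies 5.6 kcal/mol under the calculated value. For the balance of the step, the energies show a 7.2 kcal/mol reaction energy between the minima at either end, the products staying together as one complex. A single conformer and arrangement of the partners was followed, and a lower one is not ruled out.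

Now the geometry. The nitrogen-oxygen bond of the oxyl appears in three structures, with N7-O4 measuring 1.25 Å at the reactant end of the path, N7-O4 measuring 1.32 Å in the transition structure and N7-O4 measuring 1.36 Å at the end of the path. On the carbon side, the optimised structures have C9-H9 measuring 1.09 Å at the path's start and C9-H9 measuring 1.31 Å in the transition state. The forecast of 1.31 Å for C9-H9 is exactly the calculated value. On the oxygen side, the N-hydroxy imide has H9-O4 at 0.98 Å at the path's end, and the saddle point has H9-O4 of length 1.25 Å in the transition structure. The guess of 1.21 Å for H9-O4 is 0.04 Å shorter than the calculated value. Not drawn is a hydrogen bond at the end, from the former H9 to a carbonyl oxygen (five bonds from C9). The correction enters the electronic energy only, and the thermal terms are the potential's own.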